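Exam question: what does this step do to its reacting atoms, and where does the step stand in its class?

In the reaction `COC(=O)[C:4](C)=[N+:9]=[N-:2].Cl[C:1]#[CH:3]>>COC(=O)[C@:4]1(C)[N:9]=[N:2][C:1](Cl)=[CH:3]1`, C4 carries a methyl group and a methyl ester group, N9 stands between C4 and the end nitrogen N2, C1 carries a chlorine atom and C3 carries a hydrogen atom. As drawn, from left to right, this step is a 1,3-dipolar cycloaddition of a diazo compound to an alkyne.

Two molecules stand on the left. The diazo compound is a methyl ester whose diazo carbon is C4, with a formal positive charge on N9 and a formal negative charge on N2. Its partner is chloroethyne, with C1 and C3 joined by a triple bond. One molecule stands on the right: a neutral ring of five atoms, C4, N9, N2, C1 and C3, with the ester group and the methyl group both on C4. Two bonds form: C4-C3, which joins the hydrogen-bearing alkyne carbon to the diazo carbon, and N2-C1, which joins the end nitrogen to the chlorine-bearing carbon. C4-N9 drops to a single bond, and C3-C1 drops to a double bond. Every atom of both molecules stands in the product, and the formal charges are gone. C4 now has four different partners, and the product is drawn with one configuration there.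

The comparison is of electronic energies in the gas phase; by reaction energy is meant the difference between the separate, relaxed molecules of the two sides; both levels are run on one set of geometries, from B3LYP-D3(BJ)/def2-SVP. The reaction energy of this step is -50.4 kcal/mol at B3LYP-D3(BJ)/def2-SVP, -45.4 kcal/mol at B3LYP-D3(BJ)/def2-TZVP: a shift of +5.0 kcal/mol. For this class (479 counted steps), the shift has a median of +5.4 kcal/mol, eight of ten from +4.5 kcal/mol to +7.5 kcal/mol; this step, one of those counted, lies inside that span. As to a further step of the class, the estimate of the reaction energy at B3LYP-D3(BJ)/def2-TZVP is the value at B3LYP-D3(BJ)/def2-SVP plus 5.4 kcal/mol; the margin is 2.1 kcal/mol, that span's farthest reach from its median; such a margin covers the move from one level to the other and says nothing of the error left at the second. For this step the rule yields -50.4 kcal/mol plus 5.4 kcal/mol, that is -45.0 kcal/mol; the calculation at B3LYP-D3(BJ)/def2-TZVP has -45.4 kcal/mol, 0.4 kcal/mol away, inside the margin. This step's reaction energy is better taken from ωB97M-V/def2-TZVP, which on the same geometries gives -54.3 kcal/mol.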